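`C[C@@H:5]1[CH:9]=[C:4](F)[CH2:3][S:8]1(=O)=O>>C/[CH:5]=[CH:9]/[C:4](F)=[CH2:3].O=[S:8]=O`

`C[C@H:5]1[CH:9]=[C:4](C2CCC2)[CH2:3][S:8]1(=O)=O>>C/[CH:5]=[CH:9]/[C:4](C1CCC1)=[CH2:3].O=[S:8]=O`

The two reactions shown share their class: either one, taken from left to right as drawn, is a cheletropic loss of sulfur dioxide from a 3-sulfolene to a diene.

The fluoro member and the cyclobutyl member share one skeleton on the left-hand side: a five-membered ring of S8, C3, C4, C9 and C5, in which S8 carries two oxygen atoms, C5 carries a methyl group, and C9 and C4 are joined by a double bond. On the right-hand side of each stand two separate molecules, an open-chain diene and sulfur dioxide, and the ring is gone. C5-S8 breaks and C3-S8 breaks, and S8 with its two oxygen atoms makes up the sulfur dioxide. In the carbon chain C3, C4, C9, C5, the bond C5-C9 rises to a double bond, C4-C3 rises to a double bond, and C9-C4 drops to a single bond. The one group that is changed stands on C4: the fluoro member has a fluorine atom there, and the cyclobutyl member has a cyclobutyl ring attached through one of its carbons. On the left-hand side, C4 is thus an atom whose bonds change, and it is next to C3, which is bonded to S8. On the right-hand side the group is on the same carbon, now an inner atom of the diene, between the double bond to C3 and the single bond to C9.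

Both reaction energies are defined alike: the difference between the separate, relaxed molecules of the two sides, with the left-hand side subtracted; what is compared throughout is the electronic reaction energy in the gas phase; the same structures, those optimised at B3LYP-D3(BJ)/def2-SVP, are used at both levels; lower means more negative or less positive, and a lower member is named only where the two differ by more than 1.0 kcal/mol. The reaction energies at B3LYP-D3(BJ)/def2-SVP are 3.5 kcal/mol (the fluoro member) and 10.0 kcal/mol (the cyclobutyl member); the difference comes to 6.5 kcal/mol, and the lower value belongs to the fluoro member. At B3LYP-D3(BJ)/def2-TZVP the reaction energy of the fluoro member is 8.2 kcal/mol and that of the cyclobutyl member 14.1 kcal/mol: a difference of 5.9 kcal/mol, and the fluoro member lies lower. On paper, the cyclobutyl member's reaction forwards and the fluoro member's backwards add up to an exchange, whose energy is the cyclobutyl member's reaction energy less the fluoro member's. The shifts from B3LYP-D3(BJ)/def2-SVP to B3LYP-D3(BJ)/def2-TZVP are +4.7 kcal/mol (the fluoro member) and +4.1 kcal/mol (the cyclobutyl member); with its sign, the difference is +6.5 kcal/mol before and +5.9 kcal/mol after the change, 0.6 kcal/mol apart. For this class the count runs over 397 pairs, which draw on 293 reactions: 0.5 kcal/mol is the median size of a difference's change, 4.3 kcal/mol that of a reaction energy's shift; in eight pairs out of ten the change is 1.1 kcal/mol or less; 300 pairs can be ranked at B3LYP-D3(BJ)/def2-SVP, and at B3LYP-D3(BJ)/def2-TZVP the ranking is unchanged in 274, reversed in none and lost, as too close, in 26; this pair was itself counted. For a pair of the class that was not counted, take the difference at B3LYP-D3(BJ)/def2-TZVP to be its value at B3LYP-D3(BJ)/def2-SVP: within 1.1 kcal/mol of that value eight times out of ten; the lower member stays the lower in 274 of 300 pairs that can be ranked; for a single reaction energy the median shift is 4.3 kcal/mol, two times the difference's 0.5 kcal/mol or more; whether either level is right in itself, these counts do not say. Held against that rule, this pair's difference changes by 0.6 kcal/mol, within the rule's 1.1 kcal/mol; the fluoro member stays the lower member, at B3LYP-D3(BJ)/def2-SVP and at B3LYP-D3(BJ)/def2-TZVP.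

How often such an estimate holds was counted on some computed cases of the class; for further cases it may hold less often.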